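Which bonds have to be made and broken in `c1coc([S@@:2]([S:3][CH3:4])=[O:6])c1>>[CH2:4]=[S:3].c1coc([S:2][OH:6])c1`?

H4-O6 has to be made, and H4-C4 and S3-S2 have to be broken. The step drawn here, read from left to right, is a syn elimination of a thiosulfinate over five centres, giving a thiocarbonyl compound and a sulfenic acid. The reactant `[CH3:4][S:3][S@@:2](=[O:6])c1ccco1` has two sulfurs bonded to each other, S2 and S3. S2 is a stereocentre as drawn: it bears a doubly bonded O6 and a furan ring, joined through the ring carbon next to the ring oxygen. S3 bears the methyl carbon C4, and H4 is one of the three hydrogens on C4. C4-S3 rises to a double bond. Two molecules result: thioformaldehyde, `[CH2:4]=[S:3]`, and the sulfenic acid `[OH:6][S:2]c1ccco1`, where S2 now bears a singly bonded O6 beside the furan ring and O6 bears the former H4.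

B3LYP-D3(BJ)/def2-SVP for energies, geometries and harmonic frequencies alike, an ideal gas at 298.15 K and 1 atm; in this class one molecule passes through the saddle point, and barriers count from the reactant at its lowest located minimum. A Gibbs free energy of activation adds to the electronic barrier the changes in zero-point energy, thermal enthalpy and, times minus the temperature, entropy. -3.1 kcal/mol: that is the correction of this step, whose barrier is 17.6 kcal/mol in electronic energy and 14.5 kcal/mol in free energy. -3.3 kcal/mol is the median correction over 32 of the class's steps, and -3.8 kcal/mol to -2.8 kcal/mol holds four in five of them; the step told here lies inside that range. To estimate a further step of this class, take 3.3 kcal/mol off its electronic barrier and expect to be within 0.5 kcal/mol, as for at least four in five counted steps. For this step the median correction gives 14.3 kcal/mol, the computed barrier 14.5 kcal/mol: a gap of 0.2 kcal/mol, inside the margin. Oxidised sulfur needs a larger basis than def2-SVP. On the same geometries the more reliable ωB97M-V/def2-TZVP gives this step an electronic barrier of 29.5 kcal/mol.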